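Start at the reactant end of the path, where every bond still stands as drawn on the left of this reaction: `CO[C:2]1=[CH:3][C@@H:11]2[CH:1]=[CH:10][C@@:4]1(C)[C:5](=O)[O:6]2>>CO[c:2]1[c:4](C)[cH:10][cH:1][cH:11][cH:3]1.O=[C:5]=[O:6]`.

The step drawn here, read from left to right, is a retro-Diels-Alder loss of carbon dioxide from the bicyclic adduct of a 2-pyrone and an alkyne.

What does the reactant hold? Its bridgehead atoms are C4 and C11, and three bridges of two atoms each run between them: C2 and C3, then C10 and C1, then C5 and O6. Each of the two carbon bridges carries one double bond, C2-C3 and C10-C1. The third bridge is a cyclic ester: C5 carries a carbonyl oxygen and is bonded to O6, and O6 is bonded to C11.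

What sits on and next to the reacting atoms? C4 carries a methyl group and has four carbon neighbours: C2, C10, C5 and the methyl carbon. It bears no hydrogen. C11 has C1, C3, O6 and one hydrogen as its neighbours. C2, next to C4, bears the methoxy group through its oxygen. C3 bears one hydrogen, and so do C10 and C1.

Which bonds break? Two: C4-C5, a carbon-carbon bond, and C11-O6, a carbon-oxygen bond. These are the two links that tie the ester bridge to the bridgeheads. No bond forms between atoms that were apart.

What leaves? C5 and O6 go off with the carbonyl oxygen as carbon dioxide, `O=[C:5]=[O:6]`. O6-C5, a single bond in the reactant, is a double bond in that molecule.

What remains? The carbons C2, C3, C11, C1, C10 and C4 remain as one six-membered ring, now in `CO[c:2]1[cH:3][cH:11][cH:1][cH:10][c:4]1C`. In the reactant, C2-C3 and C10-C1 are drawn double in this ring, while C4-C2, C4-C10, C1-C11 and C11-C3 are drawn single. In the product the six carbons make up a benzene ring.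

Where do the groups end up? The methoxy group stays on C2 and the methyl group stays on C4, so the two stand on neighbouring ring carbons. C4 now has C2, C10 and the methyl carbon as neighbours, and C11 has C1, C3 and its hydrogen. No hydrogen moves in this step.

How far a bond has come means the share that it has made of its change in Wiberg bond order between the path's two ends; energies are electronic, at B3LYP-D3(BJ)/def2-SVP, in the gas phase, counted from the minimum at the reactant end of the path.

12.4 kcal/mol is the barrier, -50.8 kcal/mol the reaction energy.

At the saddle point C4-C5 measures 1.75 Å (bond order 0.66) and C11-O6 measures 1.92 Å (bond order 0.44).

There the two breaking bonds have come 37% of their way on the mean; in its class, 372 steps computed alike, the median is 39% and eight of ten lie between 36% and 41%: this step lies at the lower edge of that span, within a point of its end.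

These steps split at their median reaction energy, -53.4 kcal/mol: the more downhill half has its saddle points at a median of 39%, the other half at 39%: within a point of each other: in this class the two halves do not part; this step is of the less downhill half.

Beside two other classes computed alike, from the most downhill on, each with its median reaction energy and the median of how far the bonds have come at its saddle points: this step's own class, 372 steps: -53.4 kcal/mol, 39%; 235 steps of the kind a transfer of two hydrogens from an amine borane to a carbonyl group: -17.5 kcal/mol, 38%; 98 steps of the kind a loss of carbon dioxide from a 1,3,4-oxadiazol-2(3H)-one to a nitrile imine: +38.4 kcal/mol, 69%.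

Of every 100 steps of this step's class 0 have the bond in C4-C5's place further along at the saddle point, 83 the one in C11-O6's place, and in 17 the two are level or no call can be made; in this step C11-O6 is the further along.

Eight of ten or more of the steps of this step's class keep within 3 points of its median; allow for as much on a next step of the class.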